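`c1c(F)ccc(c1)C[C@H]1CN(CCC1)C[C@@H]1CC[N:9]([CH:2]2[CH2:3][CH2:4][N:6]([CH2:8][CH2:1]2)[C:5](=O)[CH3:7])C[C@H]1NC(=O)Nc1nc(C)c(s1)C(=O)C`

I count the rings first. A thiazole carries an acetyl group, a methyl group and a urea. The urea leads to a piperidine. That piperidine holds another piperidine on its ring nitrogen N9, and yet another on a methylene arm. This last ring bears a fluorobenzyl group. Here is the whole molecule: `c1c(F)ccc(c1)C[C@H]1CN(CCC1)C[C@@H]1CC[N:9]([CH:2]2[CH2:3][CH2:4][N:6]([CH2:8][CH2:1]2)[C:5](=O)[CH3:7])C[C@H]1NC(=O)Nc1nc(C)c(s1)C(=O)C`. I read the moving part as C3-C4-N6-C8-C1-C2, the ring hung on N9. No bond forms or breaks: this is a piperidine ring moving out of its chair. N6 carries the acetyl group through N6-C5, and C2 holds the link to N9. The source of the coordinates and energies is OrbMol v2, which is a neural network potential.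

The forecaster began from the all-carbon ring and its familiar climb from chair to twist-boat. It then took N6 as nearly planar, its lone pair shared with the carbonyl at C5, and reasoned that this flattening removed some torsional strain around N6 while the carbon-nitrogen bonds added a little flexibility, so both the barrier and the twist-boat ought to fall slightly. It held that the amide had to stay intact, with C4, C8, C5 and C7 roughly in one plane, and judged that the twist form could keep N6 at a flat site for little cost, though the contact between the acetyl group and the hydrogens on C4 and C8 changed a little. The amine on C2 started equatorial and the twist-boat could hold it pseudo-equatorial, so the forecaster gave it only a small penalty from hydrogens on C1 and C3 pressing against the neighbouring ring. It treated the urea, thiazole and fluorophenyl parts as bystanders, worth only a minor shift through lost or gained dispersion contacts. It settled on a barrier a little under the all-carbon value and an uphill end.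

Now I open the calculation. In the chair, N9 on C2 is equatorial. The two minima are a chair and a twist-boat. Barriers start from the starting minimum, as gas-phase electronic energy, except where stated. The climb crosses a saddle point 7.0 kcal/mol above the start in electronic energy, and the thermal count gives a free energy barrier of 6.9 kcal/mol at 298 K (Grimme's treatment of low modes). The barrier comes from a single starting conformer. The second minimum sits 3.8 kcal/mol above the first in electronic energy. That leaves 3.2 kcal/mol in electronic energy for the reverse step. In free energy at 298 K the end lies at 3.6 kcal/mol against the start. I check N6 next. The sum of the three bond angles at N6 is about 360° in the chair, 360° at the saddle point and about 360° in the twist-boat. At the saddle point the tilt about N6-C5, counted from flat, comes to about 0°. The step stops short of the other chair, which was not computed. I note the target behind these numbers. The potential mimics ωB97M-V/def2-TZVPD. Now I hold the forecast against all this. For the barrier in electronic energy the forecast was 9.8 kcal/mol, 2.8 kcal/mol too high. On end minus start in electronic energy the forecaster said 4.8 kcal/mol, which is 1.0 kcal/mol too high.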